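`C[C:4](C)=[CH2:6].FC(F)(F)[C:2](=[O:5])[O:3][OH:8]>>C[C:4]1(C)[CH2:6][O:8]1.FC(F)(F)[C:2]([OH:5])=[O:3]`

`C[C:4](C)=[CH2:6].C[C:2](=[O:5])[O:3][OH:8]>>C[C:4]1(C)[CH2:6][O:8]1.C[C:2]([OH:5])=[O:3]`

As drawn, from left to right, either reaction is an epoxidation of an alkene by a peracid (the Prilezhaev reaction).

Same in the trifluoromethyl member and the methyl member: the alkene, isobutene, with C4 carrying two methyl groups and double-bonded to the methylene end C6. Same too: the peracid core, where the carbonyl carbon C2 has O5 double-bonded and O3 single-bonded, O3 is joined to O8, and O8 carries H8. O8 is the oxygen handed over to the alkene. C6-O8 forms and C4-O8 forms. O8-O3 breaks, O8-H8 breaks, and H8-O5 forms. C6-C4 drops to a single bond, C2-O5 drops to a single bond, and O3-C2 rises to a double bond. The one change between the members is the group on C2: trifluoromethyl in one, methyl in the other. C2 keeps its three neighbours as drawn. It stands between the group and O3 and O5, so the group sits next to an atom that neither gains nor loses a bond partner, one atom out from the oxygens that do. Both members give the same epoxide, with a three-membered ring. C4, C6 and O8 are its atoms. The other product is trifluoroacetic acid for the trifluoromethyl member and acetic acid for the methyl member.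

The kind of energy and the medium stay the same throughout: electronic energy, in the gas phase; gaps of 1.0 kcal/mol or less are left uncalled; a barrier means, for both members, the height above the separated molecules; both levels use one set of geometries, optimised at B3LYP-D3(BJ)/def2-SVP.

For the trifluoromethyl member the barrier at B3LYP-D3(BJ)/def2-SVP is 4.7 kcal/mol, for the methyl member it is 10.9 kcal/mol; between the two lies a gap of 6.2 kcal/mol, the trifluoromethyl member being the lower.

At B3LYP-D3(BJ)/def2-TZVP the calculation gives 5.3 kcal/mol for the trifluoromethyl member and 12.0 kcal/mol for the methyl member; the trifluoromethyl member's is the lower by 6.7 kcal/mol.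

The barriers move by +0.6 kcal/mol for the trifluoromethyl member and by +1.1 kcal/mol for the methyl member between B3LYP-D3(BJ)/def2-SVP and B3LYP-D3(BJ)/def2-TZVP; the gap between the two, counted as the methyl member's barrier less the trifluoromethyl member's, changes from +6.2 kcal/mol to +6.7 kcal/mol, by 0.5 kcal/mol.

Among 551 counted pairs that 404 reactions of the class form, 1.8 kcal/mol is the median size of a barrier's move and 0.5 kcal/mol that of a gap's; eight of ten gaps move by 1.0 kcal/mol or less; where the gap is called at B3LYP-D3(BJ)/def2-SVP, in 390 pairs, the order holds at B3LYP-D3(BJ)/def2-TZVP in 355, turns in none and is too close to call in 35; this pair is among those counted.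

Turning to a further pair of the class, the gap at B3LYP-D3(BJ)/def2-TZVP is usually found within 1.0 kcal/mol of the gap at B3LYP-D3(BJ)/def2-SVP; a single barrier is another matter: its median move, 1.8 kcal/mol, is at least twice the gap's, 0.5 kcal/mol; these numbers are on the change of level alone, not on how true either level is.

Worked on this pair: a move of 0.5 kcal/mol, within the allowance of 1.0 kcal/mol; and the order stands: the lower barrier is the trifluoromethyl member's at B3LYP-D3(BJ)/def2-SVP and at B3LYP-D3(BJ)/def2-TZVP.

How often such an estimate holds was counted on some computed cases of the class; for further cases it may hold less often.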